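`CO[C:1]([CH:8]=[CH2:5])=[CH2:2].O=C1C[C:3](=[CH2:9])C(=O)O1`

What exactly is being changed here? One position varies: the group on C1 of the diene. Five groups are tried there: methoxy in `C=CC(=C)OC`, chloro in `C=CC(=C)Cl`, fluoro in `C=CC(=C)F`, methyl in `C=CC(=C)C` and bromo in `C=CC(=C)Br`. The other reactant stays the same throughout: `[CH2:9]=[C:3]1CC(=O)OC1=O`, a ring of five atoms with two carbonyl groups and a methylene group on C3, outside the ring.

What does the reaction do to these atoms? The methoxy member can serve as the drawing: `CO[C:1]([CH:8]=[CH2:5])=[CH2:2].O=C1C[C:3](=[CH2:9])C(=O)O1>>CO[C:1]1=[CH:8][CH2:5][C@@:3]2(CC(=O)OC2=O)[CH2:9][CH2:2]1`. All five members carry the same labels. Two bonds form, C5-C3 and C2-C9, and the reacting atoms make up a ring of six atoms: C1, C2, C9, C3, C5 and C8. C8-C1 rises to a double bond. C5-C8, C1-C2 and C3-C9 each drops to a single bond.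

Where does the varied group stand relative to all this? C1 forms neither new bond itself. It is joined directly to C2, one end of C2-C9, and it reaches C5, one end of C5-C3, through C8. As drawn, the members fall into three groups by the atom bonded to C1: an oxygen in the methoxy member, a carbon in the methyl member, and a halogen in the fluoro, chloro and bromo members.

Two questions are open: how high is each barrier, and what do the new bonds look like at the transition state? Before any barrier can be weighed, its terms must be plain: energies are given in electronic energy at ωB97M-V/def2-TZVP//B3LYP-D3(BJ)/def2-SVP in the gas phase, unless something else is named, and a barrier is counted from the separated molecules.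

Which barrier is the smallest? In the calculation, the lowest barrier in electronic energy above the separated molecules at ωB97M-V/def2-TZVP//B3LYP-D3(BJ)/def2-SVP in the gas phase in the series is 14.5 kcal/mol, for the methoxy member. What of the other four? Computed side by side, the barrier in electronic energy above the separated molecules at ωB97M-V/def2-TZVP//B3LYP-D3(BJ)/def2-SVP in the gas phase for the chloro member, 16.6 kcal/mol, and that for the fluoro member, 17.4 kcal/mol, are about the same. The remaining pair comes next: the barrier in electronic energy above the separated molecules at ωB97M-V/def2-TZVP//B3LYP-D3(BJ)/def2-SVP in the gas phase for the methyl member, 15.7 kcal/mol, and that for the bromo member, 16.5 kcal/mol, are about the same. How wide is the whole spread? The members span a range of 2.9 kcal/mol between the lowest and the highest value of the barrier in electronic energy above the separated molecules at ωB97M-V/def2-TZVP//B3LYP-D3(BJ)/def2-SVP in the gas phase in the series.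

A barrier gives a height and leaves the geometry at the transition state open. What has to be known next is how far each new bond has come. A word on terms: by bond order is meant the Wiberg bond order in the IAO basis, at B3LYP-D3(BJ)/def2-SVP. Where on the path does the saddle point lie? The calculation places it plainly: the transition state is early in all five members.

Which quantity changes from member to member along with the barrier? Take one at a time, starting with the distance C5-C3. In rising order of the length of C5-C3 at the transition state: the fluoro member, 2.57 Å, and the methyl member, 2.57 Å, and the bromo member, 2.58 Å, and the chloro member, 2.58 Å, about the same; the methoxy member, 2.78 Å. A length is one measure, and the share of the change in bond order is another. In rising order of the share of its change in bond order that C5-C3 has made at the transition state: the methoxy member, 14%; the methyl member, 21%, and the bromo member, 22%, and the chloro member, 22%, and the fluoro member, 22%, about the same.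

And the other new bond? The optimised structure has C2-C9 at 2.04 Å at the transition state of the methoxy member. There, C2-C9 has covered 47% of the way to its product bond order. Does a halogen member look different at this bond? C2-C9 has covered 46% of the way to its product bond order at the transition state of the bromo member.

One check remains inside single members: which of the two new bonds has come further? C2-C9 is further along than C5-C3 at the transition state of the methoxy member, and at the transition state of the fluoro member, C5-C3 is less advanced than C2-C9.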